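`COC[C:1]1=[CH:9][CH:8]=[CH:3][C@@H:5]1[B:6](OC)OC>>COC[C@@:1]1([B:6](OC)OC)[CH:9]=[CH:8][CH:3]=[CH:5]1`

`CO[B:6](OC)[C@H:5]1[CH:3]=[CH:8][CH:9]=[C:1]1c1ccncc1>>CO[B:6](OC)[C@@:1]1(c2ccncc2)[CH:5]=[CH:3][CH:8]=[CH:9]1`

Each of the two reactions drawn here, read from left to right, is a [1,5]-sigmatropic shift of a boryl group around a cyclopentadiene ring.

What stays the same in both reactions is the ring and the boron. The starting molecule of the methoxymethyl member and of the 4-pyridyl member is a cyclopentadiene, a five-membered carbon ring. Going round it, the atoms are C1, C9, C8, C3 and C5, with C5 joined back to C1. The ring double bonds are drawn at C1-C9 and C8-C3. C5 is the saturated ring carbon: it carries one hydrogen and the boron atom B6, and B6 carries two methoxy groups.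

In both members, B6-C1 forms and B6-C5 breaks, in the same step. The boron leaves C5 for its ring neighbour C1. In that same step, C5-C3 rises to a double bond, C9-C8 rises to a double bond, C1-C9 drops to a single bond and C8-C3 drops to a single bond.

The one thing changed is the group on C1. In the methoxymethyl member it is a methylene joined to a methoxy oxygen. In the 4-pyridyl member it is a pyridine ring, attached through the carbon opposite its nitrogen. This group stands directly on the atom where the boron arrives, next to C5, the atom the boron leaves.

The products are again cyclopentadienes. C1 is now the saturated ring carbon, bearing the boron and the varied group and no hydrogen, while C5, C3, C8 and C9 each carry one hydrogen.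

Gaps of 1.0 kcal/mol or less are left uncalled; the energies in both media rest on the geometries optimised in the gas phase; the barriers are given in electronic energy, all of them at B3LYP-D3(BJ)/def2-SVP; for either member a barrier is the height above the reactant at its lowest located minimum.

In the gas phase one finds a barrier of 17.9 kcal/mol for the methoxymethyl member and of 21.9 kcal/mol for the 4-pyridyl member: the methoxymethyl member has the lower barrier, by 4.0 kcal/mol.

In a conductor-like polarizable continuum model of toluene the barrier is 17.8 kcal/mol for the methoxymethyl member and 21.5 kcal/mol for the 4-pyridyl member; the gap is 3.7 kcal/mol, and the lower barrier is the methoxymethyl member's.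

Going from the gas phase to the conductor-like model of toluene, the barrier of the methoxymethyl member moves by -0.1 kcal/mol, that of the 4-pyridyl member by -0.4 kcal/mol; the 4-pyridyl member's barrier less the methoxymethyl member's makes a gap of +4.0 kcal/mol before the change and of +3.7 kcal/mol after, a move of 0.3 kcal/mol.

Across 71 counted pairs of 53 reactions in this class, a gap moves by 0.1 kcal/mol in the median where a barrier moves by 0.1 kcal/mol (sizes alone), and by 0.4 kcal/mol or less in eight pairs of ten; 45 of the pairs have a gap that is called in the gas phase: in the conductor-like model of toluene the order is kept in 42 of these, turned round in none and too close to call in 3; this pair is one of those counted.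

Turning to a further pair of the class, the gap in the conductor-like model of toluene is estimated as the gap in the gas phase, plus or minus 0.4 kcal/mol in eight cases of ten; the barriers themselves move no further in this class: 0.1 kcal/mol in the median against 0.1 kcal/mol; how true the continuum model is lies outside these numbers.

This pair's own move of the gap, 0.3 kcal/mol, lies within the 0.4 kcal/mol that covers eight cases of ten; the order of the two holds, with the methoxymethyl member the lower in the gas phase as in the conductor-like model of toluene.

How often such an estimate holds was counted on some computed cases of the class; for further cases it may hold less often.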